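Question: how high is the barrier for the addition of `[CH:3]#[N+:9][O-:8]` to `COC(=O)[C:2]#[C:5]C(C)(C)C`, and what does that number depend on?

As drawn, C3 of the dipole carries only a hydrogen and is joined through N9 to O8, which bears the formal negative charge. In the alkyne, C2 carries the methyl ester group and C5 carries the tert-butyl group. The C3-C2 bond forms and the O8-C5 bond forms in the same step. The reacting atoms make a ring of five at the transition state, and the product is `COC(=O)c1cnoc1C(C)(C)C`.

The forecaster mistakenly reasoned that the ester makes C2 the electrophilic end of the alkyne (that end is in fact the far carbon, C5), and so concluded that the carbon end of the dipole should bond to C2. It reasoned that the small oxygen end would tolerate the position next to the tert-butyl group. The forecaster thought that alkynes react somewhat slower than alkenes, but it expected the small parent dipole and the ester on the alkyne to help. For the reaction energy the forecaster argued that two pi bonds would be traded for two sigma bonds within a stabilised heterocycle.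

A convention comes before any energy: energies are given in electronic energy at ωB97M-V/def2-TZVP//B3LYP-D3(BJ)/def2-SVP in the gas phase, unless something else is named, and a barrier is counted from the separated molecules. The calculation finds a barrier of 13.2 kcal/mol in electronic energy above the separated molecules at ωB97M-V/def2-TZVP//B3LYP-D3(BJ)/def2-SVP in the gas phase. On the height of this climb, the blind forecast of 15.0 kcal/mol for the barrier in electronic energy above the separated molecules at ωB97M-V/def2-TZVP//B3LYP-D3(BJ)/def2-SVP in the gas phase was 1.8 kcal/mol too high, which counts as a hit. The two sides of the step are linked by a reaction energy in electronic energy between the separate, relaxed molecules of the two sides at ωB97M-V/def2-TZVP//B3LYP-D3(BJ)/def2-SVP in the gas phase that comes to -90.1 kcal/mol. The blind forecast of -72.0 kcal/mol for the reaction energy in electronic energy between the separate, relaxed molecules of the two sides at ωB97M-V/def2-TZVP//B3LYP-D3(BJ)/def2-SVP in the gas phase was 18.1 kcal/mol too high.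

Now the kind of energy. As a start, going from electronic energy to electronic energy with zero-point energy at B3LYP-D3(BJ)/def2-SVP in the gas phase raises the barrier, counted from the separated molecules, by 1.1 kcal/mol. Next, going from electronic energy to enthalpy at B3LYP-D3(BJ)/def2-SVP in the gas phase moves the barrier, counted from the separated molecules, by 0.2 kcal/mol, which counts as about the same. With the thermal terms complete, the same saddle point shows a barrier of 26.6 kcal/mol in free energy (harmonic, 1 atm) above the separated molecules at ωB97M-V/def2-TZVP//B3LYP-D3(BJ)/def2-SVP in the gas phase. Treating the soft vibrations differently leaves a barrier of 26.3 kcal/mol in free energy (low modes after Grimme, 1 atm) above the separated molecules at ωB97M-V/def2-TZVP//B3LYP-D3(BJ)/def2-SVP in the gas phase. The standard state of a free energy for dissolved species is a fixed concentration of one mole per litre in place of a fixed gas pressure. In that convention the computed value is a barrier of 24.7 kcal/mol in free energy (harmonic, 1 M) above the separated molecules at ωB97M-V/def2-TZVP//B3LYP-D3(BJ)/def2-SVP in the gas phase.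

Finally the starting point of the count. The two partners form a complex ahead of the saddle point, and from it the optimised structures yield a barrier of 19.2 kcal/mol in electronic energy above the complex of the two partners at ωB97M-V/def2-TZVP//B3LYP-D3(BJ)/def2-SVP in the gas phase. From that same zero there is also a barrier of 20.6 kcal/mol in free energy (harmonic, 1 atm) above the complex of the two partners at ωB97M-V/def2-TZVP//B3LYP-D3(BJ)/def2-SVP in the gas phase. At the level of the geometries, counted from the complex of the two partners the barrier in electronic energy at B3LYP-D3(BJ)/def2-SVP in the gas phase is 9.4 kcal/mol higher than counted from the separated molecules. The depth of the complex is no sharp number here: in a double-zeta basis close partners borrow each other's basis functions, and that lowers both the complex and the transition state by a few kcal/mol against the separated molecules.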